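`C/[CH:2]=[CH:5]/[CH2:7][B:4](F)F`

B4-C2 has to be made and B4-C7 has to be broken in `C/[CH:2]=[CH:5]/[CH2:7][B:4](F)F>>C[C@H:2]([CH:5]=[CH2:7])[B:4](F)F`. The step drawn here, read from left to right, is a 1,3-borotropic shift of an allylboron compound. The reactant is an open chain of four carbons with a boron atom on one end, and it carries no formal charge. Start at that end. B4 bears two fluorine atoms and one carbon, C7, which gives the boron three neighbours. C7 is a methylene group joined to B4 on one side and to C5 on the other. C5 and C2 are the two carbons of the double bond, and each carries one hydrogen. Beyond C2 stands a methyl group, the fourth carbon of the chain; it has no label and none of its bonds changes. The double bond is drawn trans, with C7 and the methyl group on opposite sides of it. The reactant has no stereocentre. C7, C5 and C2 form the three-carbon unit along which the boron changes its point of attachment, from one end of the unit to the other. The two fluorine atoms stay on B4, the methyl group stays on C2, and every carbon keeps the hydrogens it started with. One molecule is drawn on each side of the arrow, and the two are isomers. In the product, the new bond B4-C2 makes C2 a saturated carbon with four different groups: boron, methyl, hydrogen and C5. That centre is drawn with one defined configuration. C7-C5 rises to a double bond, C5-C2 drops to a single bond, and C7 is now a terminal methylene end with no boron on it. Both barriers count from the reactant at its lowest located minimum, at B3LYP-D3(BJ)/def2-SVP, with geometries and harmonic frequencies of that level, as an ideal gas at 298.15 K and 1 atm; in this class one molecule passes through the saddle point. A Gibbs free energy of activation adds to the electronic barrier the changes in zero-point energy, thermal enthalpy and, times minus the temperature, entropy. The barrier goes from 32.3 kcal/mol in electronic energy to 34.0 kcal/mol in free energy: by +1.7 kcal/mol. One molecule keeps its translation and nearly all its rotation: the entropy term alone comes to +2.8 kcal/mol. 131 reactions counted for the class: a median correction of +2.8 kcal/mol, four in five between +1.4 kcal/mol and +4.1 kcal/mol; here it lies inside that range. What to try on a further reaction of the class: add 2.8 kcal/mol, allow a margin of 1.4 kcal/mol; at least four cases in five stayed inside that. Here: 32.3 kcal/mol plus 2.8 kcal/mol makes 35.1 kcal/mol, against 34.0 kcal/mol computed: 1.1 kcal/mol apart, inside the margin.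

How often such an estimate holds was counted on some computed cases of the class; for further cases it may hold less often.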